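Bonds to make and break in `C/[N+:8]([CH2-:3])=[CH:7]/C#N.C1[CH:2]=[CH:1]1>>C[N:8]1[CH2:3][C@H:1]2C[C@H:2]2[C@H:7]1C#N`: C7-C2 and C3-C1 are the two new bonds. No bond breaks. The step drawn here, read from left to right, is a 1,3-dipolar cycloaddition of an azomethine ylide to an alkene.

Left-hand partner, the ylide: N8 is the central atom, with a formal plus charge and a methyl group. C3 is a methylene end with two hydrogens and the formal minus charge, singly bonded to N8. C7 is the other end, double-bonded to N8, with one hydrogen and a cyano group. The three-atom unit C3, N8, C7 therefore has two substituents: the methyl group on the central nitrogen and the cyano group on the C7 end. C3 has nothing beyond its hydrogens.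

The other partner is cyclopropene, a three-membered ring. C1 and C2 are its two alkene carbons, joined by the double bond, each with one hydrogen and no substituent. The third ring atom is an unlabelled methylene carbon bonded to both. The two ends of the ylide differ, and the drawing pairs them off: C7, with the cyano group, attaches to C2, and C3 attaches to C1.

C2-C1 drops to a single bond, and that bond is the edge shared by the three-membered ring and the new five-membered ring of N8, C3, C1, C2 and C7. N8 now has three single bonds to carbon and no formal charge, and C1, C2 and C7 are stereocentres as drawn, each with one hydrogen. The transition state of this step has the exo shape.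

Counted from the complex of the two partners: electronic energies, gas phase, geometries from B3LYP-D3(BJ)/def2-SVP throughout. From the separated molecules this step's barrier at B3LYP-D3(BJ)/def2-SVP reads -4.4 kcal/mol: the minus sign means that the saddle point lies below them; they first bind to a complex 5.7 kcal/mol below them, and from that complex the barriers here are counted. Keep basis-set superposition in mind: with a double-zeta basis, partners that sit close use each other's basis functions, so the complex and the saddle point both come out a few kcal/mol too low relative to the separated molecules. This step's barrier reads 1.3 kcal/mol at B3LYP-D3(BJ)/def2-SVP and 2.4 kcal/mol at ωB97M-V/def2-TZVP, a move by +1.1 kcal/mol. Over 308 steps of the class, computed alike, that change has a median of +1.5 kcal/mol; its middle eight tenths run from +0.4 kcal/mol to +2.5 kcal/mol: this step lies inside that span. A next step of this class computed alike: its barrier at B3LYP-D3(BJ)/def2-SVP plus the class's median, give or take 1.1 kcal/mol, is what to expect at ωB97M-V/def2-TZVP: it held in eight of ten or more of these steps. This step's own sum, 2.8 kcal/mol, misses its barrier at ωB97M-V/def2-TZVP by 0.4 kcal/mol: within the allowance; taken as it is, the barrier at B3LYP-D3(BJ)/def2-SVP misses that at ωB97M-V/def2-TZVP by 1.1 kcal/mol; this step is one of the 308 steps counted.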